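`n1(C)c(N(C(=O)CN2CCN(CC2)c2cc3c(cc2F)c(=O)c(cn3C2CC2)C(=O)O)C[CH:3]=[CH2:8])[c:9]c(=O)n(c1=O)C`

Student: What does the radical carbon C9 do with the allyl group in this step, and how large is the barrier?

Tutor: Let us look at the step as drawn: `n1(C)c(N(C(=O)CN2CCN(CC2)c2cc3c(cc2F)c(=O)c(cn3C2CC2)C(=O)O)C[CH:3]=[CH2:8])[c:9]c(=O)n(c1=O)C>>c1(=O)c2cc(c(N3CCN(CC3)CC(N3c4[c:9](c(=O)n(c(n4C)=O)C)[C@H:3](C3)[CH2:8])=O)cc2n(cc1C(O)=O)C1CC1)F`. The left side holds a six-membered ring with two carbonyl groups and two methylated nitrogens. C9 belongs to that ring and is drawn with no hydrogen and an unpaired electron. One neighbour of C9 is a carbonyl carbon, and the other carries an amide nitrogen. That nitrogen also bears the allyl group: a methylene, then C3, joined by a double bond to the terminal C8. Its acyl side runs through a methylene to a piperazine ring.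

As drawn, the step is a closure of a five-membered ring by an aryl radical onto an allyl group.

Which bonds change? C3-C9 forms, and no drawn bond breaks. C8-C3 drops to a single bond, and the product shows C8 as a methylene radical on C3. Two questions remain open. How close are C3 and C9 at the transition state, and how much has the double bond stretched there?

The drawn double bond has C8-C3 at 1.32 Å at the path's reactant end. The computation yields C8-C3 measuring 1.34 Å at the saddle, with C3-C9 at 2.39 Å at the saddle point. The closed ring has C3-C9 measuring 1.51 Å in the path's last minimum, along with a C8-C3 length of 1.49 Å at the product end of the path.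

Now for the energies: gas-phase electronic energy is meant, counted from the path's first minimum. Structures and energies were taken from a neural network potential named OrbMol v2.

So how high is the climb? This ring closure has a 2.5 kcal/mol barrier. And where does the step finish? The calculation puts it at a -38.9 kcal/mol reaction energy between the two end minima. The path was followed from a single initial conformer. The potential stands in for ωB97M-V with def2-TZVPD.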